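The forecaster could see the drawn structures, the bonds that change, the level and the medium; it could see no number of the calculation. The reaction as drawn is `C=[N:9][CH2:8][CH:4](OC)[N:7](C)C>>C=[N:9][N:7](C)C.CO[CH:4]=[CH2:8]`. In the reactant `C=[N:9][CH2:8][CH:4](OC)[N:7](C)C`, C4 carries the methoxy group and the dimethylamino nitrogen N7 and is joined to the methylene carbon C8. C8 is bonded to the imine nitrogen N9, and N9 is doubly bonded to a terminal methylene. The products are `C=[N:9][N:7](C)C`, where N7 and N9 are bonded, and `CO[CH:4]=[CH2:8]`, where C4 and C8 are doubly bonded. Four changes can be read off this drawing: N7-N9 forms, C4-N7 breaks and C8-N9 breaks, while C4-C8 rises to a double bond. The reacting atoms N7, N9, C8 and C4 make up a ring of four atoms at the transition state. The drawing leaves open the height of the barrier, the distances at the saddle point and the place of that point along the path.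

The forecaster reasoned that nothing would assist this four-centre array. It expected poor overlap in that array to weigh on the barrier. The methoxy group on C4 was thought to soften that cost somewhat. The forecaster expected this group to stabilise positive character at C4 as the C4-N7 bond stretched. It judged that C4-N7 would break most readily and would be long at the transition state. The new N7-N9 bond should still stop somewhat short of its final length. The forecaster reasoned that two carbon-nitrogen sigma bonds would be traded for a weaker nitrogen-nitrogen sigma bond and a carbon-carbon pi bond. It concluded that the transition state would be late and would resemble the products.

The calculation speaks to these items one at a time, and energy comes first. In what follows, barriers are counted from the minimum at the reactant end of the path; unless something else is named they are given in electronic energy, in the gas phase, at ωB97M-V/def2-TZVP//B3LYP-D3(BJ)/def2-SVP. For this four-centre step the calculation arrives at a barrier in electronic energy above the minimum at the reactant end of the path at ωB97M-V/def2-TZVP//B3LYP-D3(BJ)/def2-SVP in the gas phase that comes to 98.1 kcal/mol. The blind forecast of 46.0 kcal/mol for the barrier in electronic energy above the minimum at the reactant end of the path at ωB97M-V/def2-TZVP//B3LYP-D3(BJ)/def2-SVP in the gas phase was 52.1 kcal/mol too low. The same path carries a 22.2 kcal/mol reaction energy in electronic energy between the minima at the two ends of the path at ωB97M-V/def2-TZVP//B3LYP-D3(BJ)/def2-SVP in the gas phase.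

The lengths of the changing bonds are the next question. The computed geometry runs from a C4-N7 distance of 1.44 Å at the reactant end of the path to a C4-N7 distance of 1.60 Å at the transition state. The forecast of 2.15 Å for C4-N7 was 0.55 Å too long. For the forming bond the optimised structures have an N7-N9 distance of 1.55 Å and an N7-N9 distance of 1.33 Å at the product end of the path. The blind forecast of 1.85 Å for N7-N9 at the transition state was 0.30 Å too long. The remaining breaking bond runs from a C8-N9 distance of 1.44 Å at the reactant end of the path to a C8-N9 distance of 1.97 Å at the transition state. C8-N9 at the transition state, 1.97 Å, is longer than C4-N7, 1.60 Å.

Distances give one measure of the saddle point, and electron counts give another. Turning to these, bond orders are Wiberg bond orders in the IAO basis and charges are IAO charges, at B3LYP-D3(BJ)/def2-SVP. The three forming and breaking bonds stand at a bond order of 0.83 for N7-N9 at the transition state, a bond order of 0.76 for C4-N7 and a bond order of 0.53 for C8-N9. The carbon-carbon bond of the enol ether carries a bond order of 1.06 for C4-C8. Charges can be set beside their values in the reactant. One pair runs from a charge of -0.23 e on N7 at the reactant end of the path to a charge of 0.06 e on N7 at the transition state. Another runs from a charge of -0.17 e on C8 at the reactant end of the path to a charge of -0.41 e on C8 at the transition state.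

The remaining question is how far each bond has travelled. N7-N9 has covered 70% of the way to its product bond order. C4-N7 has covered 25% of the way to its product bond order. C8-N9 has covered 48% of the way to its product bond order. The guess that C4-N7 would break most readily does not hold: C8-N9 is further broken at the transition state. On average the three forming and breaking bonds stand at 48% of their change in bond order. At the transition state, C4-N7 is less advanced than N7-N9, and at the transition state, C8-N9 is less advanced than N7-N9. The path runs in one stage, with a synchronicity of 0.76 at the transition state. As for the place of the saddle point along the path, the blind forecast that the transition state would be late does not hold: the saddle point is central.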